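`C[C@:3]1([CH:8]=O)[CH:2]=[CH:6][CH:7]=[C:1]1c1ccoc1`

Both reactants are five-membered carbon rings, and C3 is the ring atom that carries two groups: a methyl group and a formyl group, whose carbon is C8. C3 has two ring neighbours, C1 and C2. C1 holds the one group that varies, a 3-furyl group in one member and a chlorine atom in the other, and C2 carries only hydrogen. The 3-furyl member is drawn as `C[C@:3]1([CH:8]=O)[CH:2]=[CH:6][CH:7]=[C:1]1c1ccoc1>>C[C:3]1=[C:1](c2ccoc2)[CH:7]=[CH:6][C@@H:2]1[CH:8]=O`, and the chloro member as `C[C@@:3]1([CH:8]=O)[CH:2]=[CH:6][CH:7]=[C:1]1Cl>>C[C:3]1=[C:1](Cl)[CH:7]=[CH:6][C@H:2]1[CH:8]=O`.

Reading from left to right, C8-C3 breaks and C8-C2 forms, so the formyl group moves to the next ring position. C3-C1 and C6-C7 rise to double bonds, while C2-C6 and C7-C1 drop to single bonds. The varied group thus sits next to the atom that loses C8, on a carbon whose own ring bonds change.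

What should such a group do to the barrier? The forecaster reasoned that the formyl carbon would leave positive character spread over all five ring carbons, C1 included. The forecaster argued that a group on C1 able to donate into the ring should lower the barrier. The 3-furyl group was thought to donate well, and the chloro group was expected to stabilise the bridged arrangement less. The forecaster concluded that the 3-furyl member would have the lower barrier, and it guessed a size for the gap.

The level is ωB97M-V/def2-TZVP//B3LYP-D3(BJ)/def2-SVP in the gas phase and the energies are given in electronic energy, unless something else is named; a barrier is counted from the reactant at its lowest located minimum. The blind forecast that the 3-furyl member would have the lower barrier does not hold: the barrier in electronic energy above the reactant at its lowest located minimum at ωB97M-V/def2-TZVP//B3LYP-D3(BJ)/def2-SVP in the gas phase for the 3-furyl member, 16.6 kcal/mol, is higher than that for the chloro member, 14.9 kcal/mol. As for the size of the gap, the blind forecast of 1.5 kcal/mol for the gap by which the 3-furyl member would lie below the other, both barriers taken in electronic energy above the reactant at its lowest located minimum at ωB97M-V/def2-TZVP//B3LYP-D3(BJ)/def2-SVP in the gas phase, came out 3.2 kcal/mol too large. Between the two members, the barrier in electronic energy above the reactant at its lowest located minimum at ωB97M-V/def2-TZVP//B3LYP-D3(BJ)/def2-SVP in the gas phase of the 3-furyl member lies 1.7 kcal/mol above that of the chloro member.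

What do the two transition states look like? By bond order is meant the Wiberg bond order in the IAO basis, by charge the IAO charge, at B3LYP-D3(BJ)/def2-SVP. The varied group stands next to C3, so the question is how C8-C3 compares with C8-C2 in each member. At the transition state of the chloro member, C8-C3 and C8-C2 are about equally far along, and C8-C3 and C8-C2 are about equally far along at the transition state of the 3-furyl member.

Where on the path does each saddle point stand? The transition state is central in both members. The remaining features of the two saddle points can be set side by side: the two members are about the same in the mean share of their change in bond order that the two forming and breaking bonds have made, the charge on C8, the charge on C3, the charge on C2 and the synchronicity, all at the transition state.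

Where does the step end? The reaction energy in electronic energy between the separate, relaxed molecules of the two sides at ωB97M-V/def2-TZVP//B3LYP-D3(BJ)/def2-SVP in the gas phase for the 3-furyl member, 0.9 kcal/mol, is higher than that for the chloro member, -1.6 kcal/mol.

How far does the difference in barrier hang on the method? The barrier in electronic energy above the reactant at its lowest located minimum at B3LYP-D3(BJ)/def2-SVP in the gas phase for the 3-furyl member, 16.5 kcal/mol, is higher than that for the chloro member, 14.0 kcal/mol.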